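Start with the atoms that react. In `c1ccc([C:8]#[N+:1][S-:6])cc1` a phenyl group sits on C8, and a chain runs from C8 through N1 to S6, which ends it. N1 carries the formal positive charge and S6 the formal negative charge. In `CC[C:3](C)=[CH2:9]` C3 bears a methyl group and an ethyl group, while C9 is a methylene end.

The whole step reads `c1ccc([C:8]#[N+:1][S-:6])cc1.CC[C:3](C)=[CH2:9]>>CC[C@:3]1(C)[C:8](c2ccccc2)=[N:1][S:6][CH2:9]1`.

As drawn, from left to right, this step is a 1,3-dipolar cycloaddition of a nitrile sulfide to an alkene.

Which bonds change, as drawn? Two bonds form, C8-C3 and S6-C9, while C8-N1 drops from a triple to a double bond and C3-C9 drops to a single bond. The atoms C3, C8, N1, S6 and C9 then make up a five-membered ring. In the product C3 carries the methyl group, the ethyl group, C8 and C9.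

The saddle point of this step and the minima on both sides were optimised at B3LYP-D3(BJ)/def2-SVP in the gas phase. Every other level in this text is a single point on those geometries. How high is the barrier, and how far does the number differ from level to level?

Energies are given in electronic energy at B3LYP-D3(BJ)/def2-SVP in the gas phase and a barrier is counted from the separated molecules, unless something else is named. The calculation opens the series with a barrier of 9.6 kcal/mol above the separated molecules, in electronic energy at B3LYP-D3(BJ)/def2-SVP in the gas phase.

What do the other levels give for this saddle point? A single point with another basis set brings a barrier of 9.1 kcal/mol above the separated molecules, in electronic energy at B3LYP-D3(BJ)/6-31G(d)//B3LYP-D3(BJ)/def2-SVP in the gas phase. The next single point, with another functional on the original basis set, comes to a barrier of 12.7 kcal/mol above the separated molecules, in electronic energy at ωB97X-D/def2-SVP//B3LYP-D3(BJ)/def2-SVP in the gas phase. That functional on a third basis set yields a barrier of 15.5 kcal/mol above the separated molecules, in electronic energy at ωB97X-D/def2-TZVP//B3LYP-D3(BJ)/def2-SVP in the gas phase. One further functional, on this same basis set, yields a barrier of 13.4 kcal/mol above the separated molecules, in electronic energy at ωB97M-V/def2-TZVP//B3LYP-D3(BJ)/def2-SVP in the gas phase.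

And what energy separates the two sides of the step? The series begins with a reaction energy that comes to -39.4 kcal/mol between the separate, relaxed molecules of the two sides, in electronic energy at B3LYP-D3(BJ)/def2-SVP in the gas phase. Next in line stands a reaction energy that comes to -40.6 kcal/mol between the separate, relaxed molecules of the two sides, in electronic energy at B3LYP-D3(BJ)/6-31G(d)//B3LYP-D3(BJ)/def2-SVP in the gas phase. The third entry is a reaction energy that comes to -47.0 kcal/mol between the separate, relaxed molecules of the two sides, in electronic energy at ωB97X-D/def2-SVP//B3LYP-D3(BJ)/def2-SVP in the gas phase. The fourth is a reaction energy that comes to -44.2 kcal/mol between the separate, relaxed molecules of the two sides, in electronic energy at ωB97X-D/def2-TZVP//B3LYP-D3(BJ)/def2-SVP in the gas phase. The series closes with a reaction energy that comes to -47.8 kcal/mol between the separate, relaxed molecules of the two sides, in electronic energy at ωB97M-V/def2-TZVP//B3LYP-D3(BJ)/def2-SVP in the gas phase.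

How large is each shift of the barrier, level by level, in the same sequence? For the first single point, set against B3LYP-D3(BJ)/def2-SVP, B3LYP-D3(BJ)/6-31G(d)//B3LYP-D3(BJ)/def2-SVP moves the barrier, counted from the separated molecules, by 0.5 kcal/mol: the two values count as about the same; both barriers are in electronic energy in the gas phase. For the second, set against B3LYP-D3(BJ)/def2-SVP, ωB97X-D/def2-SVP//B3LYP-D3(BJ)/def2-SVP raises the barrier, counted from the separated molecules, by 3.1 kcal/mol; both barriers are in electronic energy in the gas phase. For the third, set against B3LYP-D3(BJ)/def2-SVP, ωB97X-D/def2-TZVP//B3LYP-D3(BJ)/def2-SVP raises the barrier, counted from the separated molecules, by 5.9 kcal/mol; both barriers are in electronic energy in the gas phase. For the fourth, set against B3LYP-D3(BJ)/def2-SVP, ωB97M-V/def2-TZVP//B3LYP-D3(BJ)/def2-SVP raises the barrier, counted from the separated molecules, by 3.8 kcal/mol; both barriers are in electronic energy in the gas phase.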